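Two bonds have to break in `C[C:2]1(C)[C:3](=O)[O:4][C@H:6]1c1ccccc1Cl>>C[C:2](C)=[C:3]=O.Clc1ccccc1[CH:6]=[O:4]`: C2-C6 and O4-C3. As drawn, from left to right, this step is a [2+2] cycloreversion of a beta-lactone to a ketene and a carbonyl compound. The reactant `C[C:2]1(C)[C:3](=O)[O:4][C@H:6]1c1ccccc1Cl` contains one four-membered ring, made up of three carbons and one oxygen. In that ring C2 is joined to C3, C3 to O4, O4 to C6, and C6 back to C2. C2 carries two methyl groups and no hydrogen. C3 is the carbonyl carbon of the lactone, double-bonded to an oxygen outside the ring. C6 carries one hydrogen and a phenyl ring with a chlorine on the carbon next to the point of attachment, and it is a stereocentre. The product side holds two separate molecules. The ketene `C[C:2](C)=[C:3]=O` is built from C2 with its two methyl groups, C3 and the carbonyl oxygen. C2-C3 rises to a double bond, and C3 then carries two double bonds, one to C2 and one to its oxygen. The aldehyde `[O:4]=[CH:6]c1ccccc1Cl` is built from C6, O4 and the chlorinated phenyl ring. C6-O4 rises to a double bond, and C6 is a stereocentre no longer. By reaction energy is meant the difference between the separate, relaxed molecules of the two sides; all energies are electronic energies in the gas phase; only the level of the energy changes: the geometries are those of B3LYP-D3(BJ)/def2-SVP. The reaction energy of this step is 35.4 kcal/mol at B3LYP-D3(BJ)/def2-SVP, 37.7 kcal/mol at ωB97M-V/def2-TZVP; the shift is +2.3 kcal/mol. In this class, with 167 steps counted, the shift has a median of +1.3 kcal/mol, eight of ten from 0.0 kcal/mol to +1.8 kcal/mol; this step, one of those counted, lies over that span. For a further step in this class, the class's rule gives its reaction energy at ωB97M-V/def2-TZVP as the one at B3LYP-D3(BJ)/def2-SVP plus 1.3 kcal/mol, allowing 1.3 kcal/mol (how far the span above reaches from its median); what the margin covers is the shift's spread among the counted steps, not the error of either level. On this step: 35.4 kcal/mol plus 1.3 kcal/mol gives 36.7 kcal/mol; at ωB97M-V/def2-TZVP the calculation gives 37.7 kcal/mol; the difference, 1.0 kcal/mol, is inside the margin; since the margin is the span's longer side, a step beyond the end nearer the median can still lie inside it.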